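One bond has to form and three have to break in `CC(C)(C)C[CH2:9][c:3]1[n:2][o:6][c:5](=O)[o:7]1>>CC(C)(C)C[CH2:9][N:2]=[C:3]=[O:7].O=[C:5]=[O:6]`: C9-N2 forms, and C9-C3, N2-O6 and C5-O7 break. Two other bonds, C3-O7 and O6-C5, rise to double bonds in the same step.

The reactant, `CC(C)(C)C[CH2:9][c:3]1[n:2][o:6][c:5](=O)[o:7]1`, carries a five-membered ring. Reading round that ring from the carbon that bears the chain, one meets C3, N2, O6, C5 and O7, and O7 is bonded back to C3. The ring therefore holds two carbons, one nitrogen and two oxygens. As drawn, C3 and N2 are joined by a double bond, O6 links N2 to C5, and O7 links C5 to C3. C5 also carries a carbonyl oxygen outside the ring, an atom without a label that stays on C5 on both sides of the arrow. The side chain is attached through C9, a methylene carbon, and a second methylene group separates C9 from a tert-butyl group.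

The products are `CC(C)(C)C[CH2:9][N:2]=[C:3]=[O:7]` and `O=[C:5]=[O:6]`. The first is an isocyanate, in which N2 is bonded to C9 and to C3, and C3 is bonded to O7. The second is carbon dioxide, in which C5 holds O6 and the carbonyl oxygen. Setting the two sides against each other, the ring comes apart at N2-O6 and C5-O7. These two cuts divide the ring atoms into two sets: N2, C3 and O7 stay connected in the isocyanate, while O6 and C5 leave as part of carbon dioxide. C9-C3 lies outside the ring. C9 stays with its chain and exchanges C3 for N2 as its neighbour, and none of the other bonds of the chain changes. N2 and C3 are doubly bonded on both sides of the arrow.

The drawn equation gives the two ends of this step and leaves the order of these changes open. How high is the barrier between them?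

Each number in a solvent rests on single points at the gas-phase geometries, in electronic energy at B3LYP-D3(BJ)/def2-SVP, and is set against the gas phase; the barrier is counted from the minimum at the reactant end of the path; up to 0.5 kcal/mol counts as about the same.

The calculation gives the step a barrier of 38.5 kcal/mol in the gas phase.

In the conductor-like model acetonitrile raises the barrier by 0.9 kcal/mol and toluene raises it by 0.5 kcal/mol: the second counts as about the same as in the gas phase.

In SMD acetonitrile raises the barrier by 0.9 kcal/mol and toluene raises it by 0.5 kcal/mol: the second counts as about the same as in the gas phase.

The conductor-like model and SMD lie within 0.5 kcal/mol of each other in the barrier, for each solvent.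

Charges are IAO charges.

The labelled atoms are, as drawn, the ring atoms C3, N2, O6, C5 and O7 and the methylene carbon C9; at them C9-N2 forms, C9-C3, N2-O6 and C5-O7 break, and C3-O7 and O6-C5 rise to double bonds.

At the transition state the labelled atoms bear 0.35 e more charge, signs aside, than at the reactant end of the path.

Take 100 steps computed alike whose labelled atoms bear over 0.10 e more charge, signs aside, at the transition state: acetonitrile in the conductor-like model lowers the barrier in 64 of them, leaves it about the same in 20 and raises it in 16; this step is among the 16 with the higher barrier; in SMD acetonitrile raises this step's barrier.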